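`O=[C:7]1[CH:4]=[C:6](C(F)(F)F)[C@@H:2]1c1cccnc1`

A: Start with the groups as drawn. C7 carries the carbonyl oxygen, C2 carries a hydrogen and the pyridyl group, C6 carries the trifluoromethyl group, and C4 carries only a hydrogen.

B: Which atoms make up the ring?

A: The ring has four members. C7 is bonded to C4 and to C2, C6 lies between C4 and C2, and the ring double bond is drawn between C4 and C6.

B: Show me the step as drawn.

A: The labelled step is `O=[C:7]1[CH:4]=[C:6](C(F)(F)F)[C@@H:2]1c1cccnc1>>O=[C:7]=[CH:4]/[C:6](C(F)(F)F)=[CH:2]/c1cccnc1`. The step drawn here, read from left to right, is an electrocyclic ring opening of a cyclobutenone to a vinylketene.

B: Which bonds change in that drawing?

A: C7-C2 breaks, so the ring opens to a chain. C6-C2 rises to a double bond. C7-C4 rises to a double bond. C4-C6 drops to a single bond. On the right, the chain runs from the oxygen through C7, C4 and C6 to C2, and the pyridyl group stands at its far end.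

B: With only those structures in hand, what would the path look like?

A: The forecaster reasoned that the opening should run as one continuous motion through a single transition state, since nothing else would form or break.

B: And how high would that transition state stand?

A: The forecaster expected that breaking a carbon-carbon single bond with a twist of the ring carbons would cost energy. It reasoned that relief on opening the ring and conjugation of the pyridyl group would lower that cost.

B: Where along the way would it lie?

A: The forecaster pictured the bond breaking and the twisting developing gradually. It reasoned that the reaction should be exothermic only to a limited degree, and that the transition state should therefore lie midway.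

B: Now the calculation. What do its energies and bond orders refer to?

A: Barriers are counted from the minimum at the reactant end of the path; unless something else is named they are given in electronic energy, in the gas phase, at B3LYP-D3(BJ)/def2-SVP. Bond orders are Wiberg bond orders in the IAO basis.

B: What is there to look at in the molecule as the ring comes apart?

A: The bond to watch is C7-C2, the link between the carbonyl carbon and the carbon with the pyridyl group. At 50% of the stretch of the path in which the bonds change the electronic energy at B3LYP-D3(BJ)/def2-SVP in the gas phase is 19.3 kcal/mol above the minimum at the reactant end of the path, with C7-C2 at 2.04 Å (bond order 0.49).

B: How high is the saddle point itself?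

A: The saddle point has a 19.5 kcal/mol barrier in electronic energy above the minimum at the reactant end of the path at B3LYP-D3(BJ)/def2-SVP in the gas phase. Beside it stands a 24.6 kcal/mol barrier in electronic energy above the minimum at the reactant end of the path at ωB97M-V/def2-TZVP//B3LYP-D3(BJ)/def2-SVP in the gas phase. On the height of that climb, the blind forecast of 29.0 kcal/mol for the barrier in electronic energy above the minimum at the reactant end of the path at B3LYP-D3(BJ)/def2-SVP in the gas phase was 9.5 kcal/mol too high.

B: And its place on the path?

A: The transition state comes at 55% of the stretch of the path in which the bonds change. C7-C2 is half changed at 51% of that stretch. The blind forecast that the transition state would be central holds: judged by how far the bond changes have come, the transition state is central.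

B: Is there any stop between the two ends of the path?

A: Turning to its shape, the forecast that the path would run in one stage holds: the path has a single stage.

B: What is left to see past the saddle point?

A: Look once more at C7-C2. At 100% of the stretch of the path in which the bonds change the electronic energy at B3LYP-D3(BJ)/def2-SVP in the gas phase is 8.0 kcal/mol above the minimum at the reactant end of the path, with C7-C2 at 2.49 Å (bond order 0.10). At 100% of that stretch the path is not yet at its end: the energy there lies 14.2 kcal/mol above the minimum at the product end of the path. The step has a reaction energy of -6.2 kcal/mol in electronic energy between the minima at the two ends of the path at B3LYP-D3(BJ)/def2-SVP in the gas phase.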